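In what two orientations can `C[CH:7]=[N+:1]=[N-:2]` add to `[CH:9]#[C:5]CC`, what barrier does each path have, and what sets their transition states apart?

Both paths start from these same two molecules, and both build a five-membered ring from the chain of C7, N1 and N2 and the two carbons of the triple bond, C5 and C9. On either path, C7 and N2, the two ends of that chain, each take one new bond to carbon, and N1 stands between them in the ring. C7 keeps its methyl group. C7-N1 drops to a single bond, and C5-C9 drops to a double bond.

The difference lies in which carbon meets which end of the chain. C5 bears the ethyl group and C9 bears a hydrogen. On the substituted carbon at carbon path, drawn as `C[CH:7]=[N+:1]=[N-:2].CC[C:5]#[CH:9]>>CC[C:5]1=[CH:9][N:2]=[N:1][C@H:7]1C`, C7-C5 forms and N2-C9 forms. The product is `CC[C:5]1=[CH:9][N:2]=[N:1][C@H:7]1C`, with the ethyl-bearing carbon bonded to C7. On the substituted carbon at nitrogen path, drawn as `C[CH:7]=[N+:1]=[N-:2].CC[C:5]#[CH:9]>>CC[C:5]1=[CH:9][C@H:7](C)[N:1]=[N:2]1`, C7-C9 forms and N2-C5 forms. The product is `CC[C:5]1=[CH:9][C@H:7](C)[N:1]=[N:2]1`, with the ethyl-bearing carbon bonded to N2.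

Three questions are open. How long are the new bonds at each transition state? How high is each barrier? Which of the two paths does the calculation favour, and by what gap?

At each transition state the reacting atoms form a ring of five atoms. The bond orders are of Wiberg's kind, in the IAO basis, at B3LYP-D3(BJ)/def2-SVP.

Take the substituted carbon at carbon path. Its saddle point has C7-C5 at 2.27 Å and N2-C9 at 2.32 Å at the transition state of the substituted carbon at carbon path. On average the two forming bonds stand at 26% of their change in bond order, and the calculation puts the two bonds at a synchronicity of 0.89 at the transition state of the substituted carbon at carbon path.

Now the substituted carbon at nitrogen path. Its saddle point has C7-C9 at 2.24 Å and N2-C5 at 2.39 Å at the transition state of the substituted carbon at nitrogen path. On average the two forming bonds stand at 25% of their change in bond order, and the two bonds there come to a synchronicity of 0.83 at the transition state of the substituted carbon at nitrogen path.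

With both saddle points described, the energies come next. The level is ωB97M-V/def2-TZVP//B3LYP-D3(BJ)/def2-SVP in the gas phase, the energies are given in electronic energy and a barrier is counted from the separated molecules, unless something else is named. Set side by side, from the substituted carbon at nitrogen path to the substituted carbon at carbon path the barrier in electronic energy above the separated molecules at ωB97M-V/def2-TZVP//B3LYP-D3(BJ)/def2-SVP in the gas phase goes up by 1.2 kcal/mol, from 14.8 kcal/mol to 16.0 kcal/mol. As for the choice between the two, the substituted carbon at nitrogen path is favoured over the substituted carbon at carbon path, of the paths computed.

Do the two product sides differ as well? In the calculation, the reaction energy in electronic energy between the separate, relaxed molecules of the two sides at ωB97M-V/def2-TZVP//B3LYP-D3(BJ)/def2-SVP in the gas phase on the substituted carbon at carbon path, -58.3 kcal/mol, is higher than that on the substituted carbon at nitrogen path, -59.4 kcal/mol.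

Where on each path does the transition state stand? The transition state is early in both paths.

How do the two saddle points compare in the progress of the forming bonds? The mean share of their change in bond order that the two forming bonds have made at the transition state of the substituted carbon at nitrogen path, 25%, and that at the transition state of the substituted carbon at carbon path, 26%, are about the same.

And in synchronicity? The synchronicity at the transition state of the substituted carbon at carbon path, 0.89, is larger than that at the transition state of the substituted carbon at nitrogen path, 0.83.

A final question concerns the barriers at the level of the geometries. The barrier in electronic energy above the separated molecules at B3LYP-D3(BJ)/def2-SVP in the gas phase on the substituted carbon at carbon path, 12.9 kcal/mol, is higher than that on the substituted carbon at nitrogen path, 11.6 kcal/mol.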